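`COC[N+:1](=[CH2:6])[C-:7](C)/[CH:5]=[C:2](/C)[CH3:3]`

You have two bonds to deal with in this case: H3-C6 has to be made and H3-C3 has to be broken, and the step as drawn is `COC[N+:1](=[CH2:6])[C-:7](C)/[CH:5]=[C:2](/C)[CH3:3]>>COC[N:1]([CH3:6])/[C:7](C)=[CH:5]\[C:2](C)=[CH2:3]`.

Where does H3 start? It sits on C3, a methyl carbon attached to C2. Where does it end up? On C6, the methylene carbon attached to N1. Now trace the atoms between them: C3 is bonded to C2, C2 to C5, C5 to C7, C7 to N1, and N1 to C6. H3 leaves one end of that chain and arrives at the other. Read the drawing further and you see the chain rewrite itself: C3-C2 rises to a double bond, C5-C7 rises to a double bond, C2-C5 drops to a single bond, and N1-C6 drops to a single bond. The left-hand structure carries a plus on N1 and a minus on C7, and the right-hand structure is drawn neutral. C7 also bears a methyl group, C2 bears a second one, and N1 bears a methoxymethyl group; all three are drawn unchanged.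

The step drawn here, read from left to right, is a [1,6] shift of hydrogen from a methyl group, cis to the dipole on the far carbon of the vinyl group, to the methylene end of a vinyl azomethine ylide, giving an N-methyl-1-aminodiene.

How high is the saddle point between these two structures, and what does a change of level do to that number? Those questions are open. The saddle point and the minima on both sides were optimised at B3LYP-D3(BJ)/def2-SVP. The other two levels, ωB97X-D/6-311+G(d,p) and ωB97X-D/def2-TZVP, are single points on those geometries. They share one name for the method and differ in basis set, and you can take them in that order.

One convention comes next: what follows is electronic energy at B3LYP-D3(BJ)/def2-SVP in the gas phase, with each barrier counted from the reactant at its lowest located minimum, wherever nothing else is named.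

What does leaving the geometry's own level do? From B3LYP-D3(BJ)/def2-SVP to ωB97X-D/6-311+G(d,p)//B3LYP-D3(BJ)/def2-SVP the barrier, counted from the reactant at its lowest located minimum, rises by 1.9 kcal/mol; both barriers are in electronic energy in the gas phase. And the other single point? From B3LYP-D3(BJ)/def2-SVP to ωB97X-D/def2-TZVP//B3LYP-D3(BJ)/def2-SVP the barrier, counted from the reactant at its lowest located minimum, rises by 2.3 kcal/mol; both barriers are in electronic energy in the gas phase.

What, then, are the barriers themselves? One set of structures, the saddle point and the minima on both sides as optimised at B3LYP-D3(BJ)/def2-SVP, gives a barrier in electronic energy above the reactant at its lowest located minimum in the gas phase of 4.9 kcal/mol at B3LYP-D3(BJ)/def2-SVP, 6.8 kcal/mol at ωB97X-D/6-311+G(d,p) and 7.2 kcal/mol at ωB97X-D/def2-TZVP.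

Now turn to the two ends of the step, the charged structure on the left and the neutral diene on the right. The calculation places them at a reaction energy of -22.9 kcal/mol between the reactant and the product, each at its lowest located minimum, in electronic energy at B3LYP-D3(BJ)/def2-SVP in the gas phase. The single point on the same pair of structures carries a reaction energy of -26.8 kcal/mol between the reactant and the product, each at its lowest located minimum, in electronic energy at ωB97X-D/6-311+G(d,p)//B3LYP-D3(BJ)/def2-SVP in the gas phase. For the remaining single point you get a reaction energy of -26.3 kcal/mol between the reactant and the product, each at its lowest located minimum, in electronic energy at ωB97X-D/def2-TZVP//B3LYP-D3(BJ)/def2-SVP in the gas phase.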